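Read from the drawing, `C[C:3]1=[C:2](F)[CH2:10][CH:8]=[CH:11][CH2:6]1>>C[c:3]1[c:2](F)[cH:10][cH:8][cH:11][cH:6]1.[H][H]` puts a methyl group on C3 and a fluorine on C2, the ring carbons next to the reacting carbons C6 and C10. The step drawn here, read from left to right, is a loss of dihydrogen from a cyclohexa-1,4-diene to an arene. C2 and C3 are the ends of one ring double bond, and C8 and C11 are the ends of the other. C10 and C6 are the methylene carbons between them: C10 is bonded to C2 and C8, and C6 to C3 and C11. C10-H10 breaks, C6-H6 breaks, and H10-H6 forms, joining a hydrogen from each methylene carbon. C10-C2, C10-C8, C3-C6 and C6-C11, drawn single in the reactant, gain double-bond character. C2-C3 and C11-C8, drawn double there, become bonds of the arene ring. The arene is ortho-fluorotoluene. No structure was relaxed in a solvent model: each such model acts on the gas-phase geometries as they are; barriers are told in electronic energy, at B3LYP-D3(BJ)/def2-SVP; the zero of every barrier is the reactant at its lowest located minimum. The barrier of this step is 50.2 kcal/mol in the gas phase, 50.1 kcal/mol in a conductor-like polarizable continuum model of toluene; the shift with the change of medium is -0.1 kcal/mol. Across the 117 steps counted in this class, this change of medium moves the barrier by -0.2 kcal/mol in the median; -0.3 kcal/mol to -0.1 kcal/mol covers eight of ten steps; this step is one of the counted; it lies at the upper edge of that span. Turning to a further step of this class, take 0.2 kcal/mol off its barrier in the gas phase to estimate the one in the conductor-like model of toluene, plus or minus 0.1 kcal/mol, the farthest that the span runs from its median; the margin tells how well the one medium's barrier can stand in for the other's, nothing on the continuum model's accuracy. Taking this step as the case, 50.2 kcal/mol less 0.2 kcal/mol is 50.0 kcal/mol; computed in the conductor-like model of toluene, the barrier is 50.1 kcal/mol; the two lie 0.1 kcal/mol apart, inside the margin; with nothing taken off the gap would be the same, 0.1 kcal/mol.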